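`C[C:2](C)=[S+:5][O-:3].O=[N+]([O-])c1cccc([C:7]#[CH:8])c1`

On the left, two methyl groups sit on C2 of the sulfine `C[C:2](C)=[S+:5][O-:3]`. C2 is double-bonded to S5, and S5 carries O3, with the formal plus charge on S5 and the formal minus charge on O3. The second molecule is the terminal alkyne `O=[N+]([O-])c1cccc([C:7]#[CH:8])c1`: C7 carries a phenyl ring with a nitro group meta to the alkyne, and C8 carries one hydrogen. On the right stands a single molecule, `C[C:2]1(C)[S:5][O:3][C:7](c2cccc([N+](=O)[O-])c2)=[CH:8]1`.

As drawn, from left to right, this step is a 1,3-dipolar cycloaddition of a sulfine (a thiocarbonyl oxide) to an alkyne.

Two new bonds appear on the product side. C2-C8 forms, which joins the carbon with the two methyl groups to the hydrogen-bearing end of the alkyne. O3-C7 forms, which joins the oxygen to the alkyne carbon that carries the aryl ring. The new ring has five atoms: C2, S5, O3, C7 and C8.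

No atom pair comes apart completely; what goes is one bond of each multiple link. C2-S5 drops to a single bond. C8-C7, a triple bond on the left, is a double bond in the product. The formal charges on S5 and O3 are gone on the right, and S5 now has two single bonds, one to C2 and one to O3. C2 is now bonded to four groups: its two methyl groups, S5 and C8. C7 has O3 and the aryl ring as its single-bonded neighbours, and C8 has C2 and its hydrogen.

Only the level of the energy changes: the geometries are those of B3LYP-D3(BJ)/def2-SVP; all energies are electronic energies in the gas phase; by reaction energy is meant the difference between the separate, relaxed molecules of the two sides.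

At B3LYP/def2-SVP this step's reaction energy is -53.6 kcal/mol; at B3LYP-D3(BJ)/def2-SVP it is -60.9 kcal/mol; the shift is -7.3 kcal/mol.

Among the 679 steps counted for this class, the median shift is -8.7 kcal/mol and eight of ten fall between -10.6 kcal/mol and -6.5 kcal/mol; among those counted, this step lies inside that span.

On a further step of the class, take 8.7 kcal/mol off its reaction energy at B3LYP/def2-SVP to estimate the one at B3LYP-D3(BJ)/def2-SVP, usually to within 2.2 kcal/mol (how far the span above reaches from its median); it is the shift's spread that the margin measures: how near either level comes to the true value is another matter.

On this step: -53.6 kcal/mol less 8.7 kcal/mol gives -62.3 kcal/mol; at B3LYP-D3(BJ)/def2-SVP the calculation gives -60.9 kcal/mol; 1.4 kcal/mol apart, inside the margin.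

How often such an estimate holds was counted on some computed cases of the class; for further cases it may hold less often.

A basis as small as def2-SVP describes oxidised sulfur poorly. With the geometries unchanged, a better level, ωB97M-V/def2-TZVP, gives this step a reaction energy of -49.5 kcal/mol.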